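The bonds that have to be made and broken carry their atom labels in the reaction `Fc1ccc([C:6]2=[C:2](C(F)(F)F)[CH2:7][N:1]=[N:5][CH2:4]2)cc1>>Fc1ccc([C:6]([C:2](C(F)(F)F)=[CH2:7])=[CH2:4])cc1.[N:1]#[N:5]`. As drawn, from left to right, this step is a retro-Diels-Alder loss of dinitrogen from a 3,6-dihydropyridazine to a diene. The reactant is one neutral molecule built on a six-membered ring of C6, C2, C7, N1, N5 and C4. That ring holds two double bonds, C2-C6 and N5-N1, and two methylene carbons separate them: C7 links C2 to N1, and C4 links C6 to N5. Neither nitrogen carries a hydrogen or a substituent. C2 bears the trifluoromethyl group, and C6 bears a fluorophenyl ring with its fluorine para to the point of attachment. C7 and C4 each carry two hydrogens beyond their ring bonds. All six bonds of the six-membered ring change in this step. Two bonds break, C7-N1 and C4-N5, and both are carbon-nitrogen single bonds as drawn. Every other pair of atoms that changes is already bonded in the reactant, so no bond forms between atoms that were apart. C7-C2 rises to a double bond, and C6-C4 rises to a double bond. C2-C6 drops to a single bond. N5-N1, a double bond in the ring, is the triple bond of the departing dinitrogen. The organic product is an open chain of four carbons in the order C7, C2, C6, C4, with methylene ends at C7 and C4; C2 keeps the trifluoromethyl group and C6 keeps the fluorophenyl ring. The bonds within those two groups stay as drawn on both sides. Geometries from B3LYP-D3(BJ)/def2-SVP; on them electronic energies in the gas phase, barriers from the reactant at its lowest located minimum. From B3LYP/def2-SVP to B3LYP-D3(BJ)/def2-SVP this step's barrier goes from 11.1 kcal/mol to 10.9 kcal/mol: by -0.2 kcal/mol. Of its class 326 steps are computed alike: for them that move has a median of -0.2 kcal/mol, and eight of ten lie between -0.8 kcal/mol and +0.4 kcal/mol: this step lies inside that span. A small median move, -0.2 kcal/mol: on a next step of this class computed alike allow for 0.6 kcal/mol around the barrier at B3LYP/def2-SVP with the median added: so near the sum came to the barrier at B3LYP-D3(BJ)/def2-SVP in eight of ten or more of these steps. On this step itself 11.1 kcal/mol with the median added gives 10.9 kcal/mol, 0.0 kcal/mol from the 10.9 kcal/mol at B3LYP-D3(BJ)/def2-SVP: within that allowance.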